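Which groups sit at the reacting atoms? The reaction as drawn is `COc1cc[c:4]([O:6]/[C:7](C)=[N:8]/C)cc1>>COc1cc[c:4]([N:8](C)[C:7](C)=[O:6])cc1`. As drawn, from left to right, this step is a Chapman rearrangement.

What is the reactant? It is an aryl imidate. C4 is a carbon of a benzene ring and bears O6, and a methoxy group stands on the ring carbon para to C4. O6 links C4 to C7. C7 carries a methyl group and is double-bonded to N8, and N8 carries a methyl group of its own. C4 and N8 stand three bonds apart, through O6 and C7.

What is the product? It is an amide. N8 bears three carbons: C4, C7 and its methyl group. C7 is the carbonyl carbon, with O6 as its oxygen.

Which bonds change? C4-N8 forms and C4-O6 breaks. O6-C7 rises to a double bond. C7-N8 drops to a single bond.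

A barrier is counted from the reactant at its lowest located minimum; every structure stays as optimised in the gas phase; a solvent model changes the energy alone; all barriers rest on electronic energies from B3LYP-D3(BJ)/def2-SVP. From the gas phase to a conductor-like polarizable continuum model of toluene this step's barrier goes from 43.3 kcal/mol to 42.4 kcal/mol: the change of medium shifts the barrier by -0.9 kcal/mol. In the class as counted, 151 steps, the same change of medium shifts the barrier by -1.1 kcal/mol in the median, and by -1.9 kcal/mol to -0.6 kcal/mol in eight of ten; this step belongs to those counted and lies within that span. Should a further step of the class come up, the barrier in the gas phase less 1.1 kcal/mol serves as the estimate of the one in the conductor-like model of toluene; the margin that goes with the estimate is 0.8 kcal/mol, the span's greatest distance from the median; the margin speaks of the shift alone and leaves open whether the continuum model is right; with 0.8 kcal/mol of margin on 1.1 kcal/mol, eight cases of ten share the sign of the shift, while its size runs from -1.9 kcal/mol to -0.6 kcal/mol. Worked through for this step, 43.3 kcal/mol less 1.1 kcal/mol equals 42.2 kcal/mol; in the conductor-like model of toluene the calculation finds 42.4 kcal/mol; the gap, 0.2 kcal/mol, lies inside the margin; the barrier in the gas phase, left as it is, lies 0.9 kcal/mol from the value computed in the conductor-like model of toluene.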